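`C[C:5]#[N+:1][O-:6].COB(OC)[C:3]#[CH:4]>>COB(OC)[c:3]1[o:6][n:1][c:5](C)[cH:4]1`

`C[C:5]#[N+:1][O-:6].COC[C:3]#[CH:4]>>COC[c:3]1[o:6][n:1][c:5](C)[cH:4]1`

One class holds both reactions shown: taken from left to right as drawn, either one is a 1,3-dipolar cycloaddition of a nitrile oxide to an alkyne.

Same in both: the left-hand side pairs the nitrile oxide with a terminal alkyne. In the nitrile oxide, a methyl group stands on C5, C5 is triple-bonded to N1, and N1 is bonded to O6, with a formal plus on N1 and a formal minus on O6. In the alkyne, C3 is triple-bonded to C4, and C4 carries a hydrogen. The right-hand side of each is one neutral molecule built on a five-membered ring, running O6, N1, C5, C4, C3 and back to O6.

Two bonds form, the same two in both members: C5-C4 and O6-C3. The two triple bonds are gone: in the drawn ring, C5-N1 and C4-C3 are double bonds. The formal charges on N1 and O6 are gone too.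

Now the one change. In the dimethoxyboryl member, C3 carries a boron atom with two methoxy groups on it. In the methoxymethyl member, C3 carries a methylene carbon with one methoxy group on it. Either way the group stands directly on C3, an atom whose bonds change: on the left-hand side that is the alkyne carbon with no hydrogen, on the right-hand side the ring carbon bonded to O6.

What is compared throughout is the electronic reaction energy at B3LYP-D3(BJ)/def2-SVP; which member has the lower, that is the more negative, reaction energy is said only for differences above 1.0 kcal/mol; in the solvent model no structure is relaxed again: reactants and products stand as optimised in the gas phase; one definition serves both members: right-hand side less left-hand side, taken between the separate, relaxed molecules of the two sides.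

The dimethoxyboryl member has a reaction energy of -78.1 kcal/mol in the gas phase, the methoxymethyl member one of -82.6 kcal/mol; the methoxymethyl member's reaction energy is the lower of the two, by 4.5 kcal/mol.

The dimethoxyboryl member's reaction energy in a conductor-like polarizable continuum model of acetonitrile amounts to -74.2 kcal/mol, the methoxymethyl member's to -79.7 kcal/mol, so that the methoxymethyl member lies 5.5 kcal/mol lower.

Subtracting the dimethoxyboryl member's reaction energy from the methoxymethyl member's gives the energy of a formal exchange: the methoxymethyl member's reaction forwards, the dimethoxyboryl member's backwards.

On going from the gas phase to the conductor-like model of acetonitrile the reaction energy of the dimethoxyboryl member shifts by +3.9 kcal/mol, the one of the methoxymethyl member by +2.9 kcal/mol: the difference goes from -4.5 kcal/mol to -5.5 kcal/mol, a change of 1.0 kcal/mol.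

For this class the count runs over 245 pairs, which draw on 172 reactions: 0.4 kcal/mol is the median size of a difference's change, 2.1 kcal/mol that of a reaction energy's shift; in eight pairs out of ten the change is 0.9 kcal/mol or less; ranking is possible in the gas phase for 156 pairs: in the conductor-like model of acetonitrile the ranking comes out the same in 139, opposite in none, too close to call in 17; this pair was itself counted for the class.

Given a further pair from this class, the difference in the conductor-like model of acetonitrile can be put equal to the one in the gas phase, a rule that is off by 0.9 kcal/mol or less eight times out of ten; the ranking is kept in 139 of 156 ranked pairs; for a single reaction energy the median shift is 2.1 kcal/mol: at least twice a difference's 0.4 kcal/mol; agreement between the two settings is counted; the accuracy of the continuum model is a separate matter.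

For this pair the rule is off by 1.0 kcal/mol, a miss outside the 0.9 kcal/mol that covers eight pairs in ten; the methoxymethyl member stays the lower member, in the gas phase and in the conductor-like model of acetonitrile.

How often such an estimate holds was counted on some computed cases of the class; for further cases it may hold less often.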